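Let us start with what you can read straight off the drawing of `C=[C:5](/[N:9]=[CH:7]\C)[CH2:1][NH2:4]`. C5 is the inner carbon of a terminal alkene. It carries two further groups: the methylene carbon C1, which bears the amino nitrogen N4, and the imine nitrogen N9. N9 is doubly bonded to C7, and C7 carries a methyl group and a hydrogen. H4 is one of the hydrogens on N4.

Now look at the products, `[NH:4]=[CH2:1]` and `C=[C:5]=[N:9][CH2:7]C`. What has to happen to get there? H4 leaves the amine, which means that N4-H4 breaks. It ends up on the former imine carbon, which means that C7-H4 forms. The molecule comes apart into two fragments where C1-C5 breaks. Three bonds adjust as drawn. C1-N4 rises to a double bond and gives the small imine. C5-N9 rises to a double bond, so that C5 now holds two double bonds in a row. C7-N9 drops to a single bond, which leaves an ethyl group on N9.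

Count the reacting atoms round: H4, N4, C1, C5, N9, C7 and back to H4. At the saddle point these atoms form a ring of six.

The saddle point and the minima on both sides of it were optimised at B3LYP-D3(BJ)/def2-SVP. Every other level named below is a single point on those structures. Before any energy comes in, you need the convention: energies are given in electronic energy at B3LYP-D3(BJ)/def2-SVP in the gas phase, unless something else is named, and a barrier is counted from the minimum at the reactant end of the path.

Here are the questions for today. How high is the barrier for this step? And how does the number differ when the same structures are evaluated at another level?

Take the shifts in turn, beginning with the level that keeps the basis set of the geometry. In the calculation, going from B3LYP-D3(BJ)/def2-SVP to B3LYP/def2-SVP//B3LYP-D3(BJ)/def2-SVP, in electronic energy in the gas phase, moves the barrier, counted from the minimum at the reactant end of the path, by 0.5 kcal/mol, which counts as about the same.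

What about the two levels with the other basis set? For the first of them, going from B3LYP-D3(BJ)/def2-SVP to M06-2X/def2-TZVP//B3LYP-D3(BJ)/def2-SVP, in electronic energy in the gas phase, raises the barrier, counted from the minimum at the reactant end of the path, by 5.8 kcal/mol. For the second, going from B3LYP-D3(BJ)/def2-SVP to ωB97M-V/def2-TZVP//B3LYP-D3(BJ)/def2-SVP, in electronic energy in the gas phase, raises the barrier, counted from the minimum at the reactant end of the path, by 7.8 kcal/mol.

Now you can take in the barriers themselves, in the same order of levels: keeping the structures of the saddle point and of the minima on both sides as B3LYP-D3(BJ)/def2-SVP gave them, the barrier in electronic energy above the minimum at the reactant end of the path in the gas phase is 54.3 kcal/mol at B3LYP-D3(BJ)/def2-SVP, 54.8 kcal/mol at B3LYP/def2-SVP, 60.1 kcal/mol at M06-2X/def2-TZVP and 62.1 kcal/mol at ωB97M-V/def2-TZVP.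

That leaves the energy between the two ends of the path. How does it come out at the geometry's own level? The computed value is a reaction energy of 27.0 kcal/mol in electronic energy between the minima at the two ends of the path at B3LYP-D3(BJ)/def2-SVP in the gas phase. The single points give a reaction energy of 24.8 kcal/mol in electronic energy between the minima at the two ends of the path at B3LYP/def2-SVP//B3LYP-D3(BJ)/def2-SVP in the gas phase, then a reaction energy of 27.3 kcal/mol in electronic energy between the minima at the two ends of the path at M06-2X/def2-TZVP//B3LYP-D3(BJ)/def2-SVP in the gas phase, and finally a reaction energy of 27.6 kcal/mol in electronic energy between the minima at the two ends of the path at ωB97M-V/def2-TZVP//B3LYP-D3(BJ)/def2-SVP in the gas phase.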